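The forecaster thought at once of a cycloaddition in which a four-carbon chain with two double bonds meets a two-carbon alkene. The structures themselves are `FC(F)(F)/[CH:6]=[CH:3]/[CH:9]=[CH2:2].O=[N+]([O-])[CH:5]=[CH2:8]>>O=[N+]([O-])[C@H:5]1[CH2:2][CH:9]=[CH:3][C@@H:6](C(F)(F)F)[CH2:8]1`, and partner A is `[CH2:2]=[CH:9]/[CH:3]=[CH:6]/C(F)(F)F`, which bears C2, C3, C6 and C9, and partner B is `[CH2:8]=[CH:5][N+](=O)[O-]`, which bears C5 and C8. Reading the drawing, C2-C5 forms and C6-C8 forms, and a six-membered carbocycle results. C6 bears the trifluoromethyl group and C5 bears the nitro group.

What would somebody with only this drawing say about the climb? The forecaster reasoned that the nitro group should make its alkene very reactive. It reasoned that the trifluoromethyl group would pull electrons out of the other molecule as well, so that the useful orbital gap should be wider. The forecaster concluded that the barrier should lie between two simpler reference cases. On the geometry, the forecaster mistook the nitro-bearing carbon for the electrophilic centre, which in this nitroalkene is the far carbon, C8, and argued that the nitro-bearing carbon would pair with the unsubstituted chain end. The bond between these two was expected to be the shorter one at the saddle point. The other new bond was expected to be stretched, since the forecaster thought that the trifluoromethyl group would push the two carbons apart. The forecaster judged that the new bonds would still be long there, and it reasoned that the heat given off should place the transition state early.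

What has to be known before any of this can be weighed? To begin with, whether there is one saddle point on the way. In the calculation the path has a single stage, the reacting atoms form a ring of six atoms in the endo arrangement, and the saddle point carries a single imaginary frequency of 437i cm-1.

Next, how long are the two new bonds there? The optimised structure has a C2-C5 distance of 2.38 Å at the transition state. The forecast of 2.15 Å for C2-C5 came out 0.23 Å too short. The second contact appears as a C6-C8 distance of 2.17 Å. For this bond, the forecast of 2.55 Å for C6-C8 came out 0.38 Å too long. Set side by side, C2-C5 at the transition state, 2.38 Å, is longer than C6-C8, 2.17 Å.

How are the orbitals placed? Computed for the two molecules, the gap from the HOMO of partner B to the LUMO of partner A at B3LYP-D3(BJ)/def2-SVP, 6.4 eV, is larger than the gap from the HOMO of partner A to the LUMO of partner B at B3LYP-D3(BJ)/def2-SVP, 4.5 eV. Does charge move between them? A measure has to be fixed for that question: the charges are IAO charges and the bond orders are of Wiberg's kind, in the IAO basis, at B3LYP-D3(BJ)/def2-SVP. At the saddle point partner A has given up 0.10 e of charge at the transition state.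

What does it cost to reach this geometry? A convention is needed before any energy: energies are given in enthalpy at ωB97M-V/def2-TZVP//B3LYP-D3(BJ)/def2-SVP in the gas phase, unless something else is named, and a barrier is counted from the separated molecules. Splitting the climb into its parts, the 18.6 kcal/mol of electronic energy to distort partner A, the 8.6 kcal/mol of electronic energy to distort partner B and the electronic interaction energy of -19.0 kcal/mol between them add up to the barrier of 8.2 kcal/mol in electronic energy above the separated molecules at B3LYP-D3(BJ)/def2-SVP in the gas phase. Does a surrounding medium alter it? In the continuum treatment, going from the gas phase to the SMD (solvation model based on density) continuum model of acetonitrile at B3LYP-D3(BJ)/def2-SVP, in electronic energy, moves the barrier, counted from the separated molecules, by 0.8 kcal/mol, which counts as about the same. What lies at the other end of the path? The ring closure comes with a reaction energy in enthalpy between the separate, relaxed molecules of the two sides at ωB97M-V/def2-TZVP//B3LYP-D3(BJ)/def2-SVP in the gas phase that comes to -47.2 kcal/mol. How much does the choice of functional matter? One alternative yields a barrier of 15.4 kcal/mol in enthalpy above the separated molecules at M06-2X/def2-TZVP//B3LYP-D3(BJ)/def2-SVP in the gas phase. The reference treatment gives a barrier of 16.7 kcal/mol in enthalpy above the separated molecules at ωB97M-V/def2-TZVP//B3LYP-D3(BJ)/def2-SVP in the gas phase. On that figure, the blind forecast of 18.5 kcal/mol for the barrier in enthalpy above the separated molecules at ωB97M-V/def2-TZVP//B3LYP-D3(BJ)/def2-SVP in the gas phase came out 1.8 kcal/mol too high, which counts as a hit.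

How far along is the bonding at the saddle point? Distances alone leave that open. In terms of bond order, C2-C5 stands at 27% of its change in bond order at the transition state, and C6-C8 stands at 39% of its change in bond order. Over the pair, the two forming bonds have made 33% of their change in bond order on average. The carbon skeleton of the chain shows a bond order of 1.35 for C9-C3 and a bond order of 1.57 for C2-C9. As to where the saddle point sits on the path, the blind forecast that the transition state would be early holds: this is an early transition state.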